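`COC(OC)[n:3]1[n:1][n:7][c:5](-c2ccccc2)[n:4]1`

Start with what is drawn. The five-membered ring holds four nitrogens and one carbon. N3 carries the dimethoxymethyl group and C5 carries the phenyl group. N4 sits between N3 and C5, while N1 and N7 complete the ring on the other side. Here is the step as drawn: `COC(OC)[n:3]1[n:1][n:7][c:5](-c2ccccc2)[n:4]1>>COC(OC)[N-:3][N+:4]#[C:5]c1ccccc1.[N:1]#[N:7]`. The step drawn here, read from left to right, is a loss of dinitrogen from a 2,5-disubstituted tetrazole to a nitrile imine.

Which bonds go? C5-N7 breaks and N3-N1 breaks, so N1 and N7 leave as dinitrogen, while N3, N4 and C5 stay together in the chain on the right. In that chain N3 bears the negative charge and N4 the positive one, with a triple bond drawn between N4 and C5.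

What would you expect from the structures alone? Take a forecaster's reasoning. The forecaster reasoned that the ring would have to be largely unmade at the saddle point. It reasoned that two sigma bonds would have to stretch before the new triple bonds could pay anything back. It expected the phenyl group on C5 to stabilize the developing dipole. It thought the oxygens of the dimethoxymethyl group would lower the barrier somewhat. From these points the forecaster inferred a figure for the barrier. The forecaster judged N3-N1 weaker than C5-N7, and it expected N3-N1 to run ahead. The forecaster assumed a reaction energy close to neutral, and it concluded that the transition state should lie in the middle of the path. The forecaster pictured one continuous stage with no plateau.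

Now turn to the calculation. What follows is electronic energy at B3LYP-D3(BJ)/def2-SVP in the gas phase wherever nothing else is named, with each barrier counted from the minimum at the reactant end of the path. The bond orders are of Wiberg's kind, in the IAO basis.

Put your eye on C5-N7 and N3-N1 in the ring. 3% into the stretch of the path in which the bonds change, the electronic energy at B3LYP-D3(BJ)/def2-SVP in the gas phase stands at 10.7 kcal/mol above the minimum at the reactant end of the path; C5-N7 is 1.38 Å long (bond order 1.24), N3-N1 is 1.43 Å long (1.16).

Where does the transition state lie? The transition state comes at 55% of the stretch of the path in which the bonds change. Now read C5-N7 and N3-N1 at that saddle point. 55% into the stretch of the path in which the bonds change, the electronic energy at B3LYP-D3(BJ)/def2-SVP in the gas phase stands at 40.2 kcal/mol above the minimum at the reactant end of the path; C5-N7 is 1.81 Å long (bond order 0.52), N3-N1 is 2.13 Å long (0.34). At 55% of that stretch the path is not yet at its end: the energy there lies 21.0 kcal/mol above the minimum at the product end of the path. The calculation gives a 19.2 kcal/mol reaction energy in electronic energy between the minima at the two ends of the path at B3LYP-D3(BJ)/def2-SVP in the gas phase. At this level the reaction lies further uphill than the forecaster's guess of close to neutral.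

How high is the climb to the saddle point? You are looking at a barrier of 40.2 kcal/mol in electronic energy above the minimum at the reactant end of the path at B3LYP-D3(BJ)/def2-SVP in the gas phase. Beside it stands a barrier of 47.0 kcal/mol in electronic energy above the minimum at the reactant end of the path at ωB97M-V/def2-TZVP//B3LYP-D3(BJ)/def2-SVP in the gas phase. The blind forecast of 38.0 kcal/mol for the barrier in electronic energy above the minimum at the reactant end of the path at B3LYP-D3(BJ)/def2-SVP in the gas phase lies 2.2 kcal/mol under the calculated value. As to where the saddle point falls, the blind forecast that the transition state would be central does not hold: judged by how far the bond changes have come, the transition state is late. On the matter of sequence, the forecast that N3-N1 would change before C5-N7 along the path has the numbers leaning in its favor: they put N3-N1 ahead, though not by enough on every measure for a firm call. The forecast that the path would run in one stage holds: the path has a single stage.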